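What does "the barrier" of the step `C(c1cc2c([n:7]c1)oc(-c1ccc(OC(C)C)c(c1)Cl)n2)C(=O)O.[CH3:4][Cl:5]>>c12c(cc(c[n+:7]1[CH3:4])CC(O)=O)nc(o2)-c1cc(Cl)c(cc1)OC(C)C.[Cl-:5]` mean, and how many numbers can stand for it? In the substrate N7 is a ring nitrogen without any substituent, bonded on one side to a ring carbon that bears hydrogen and on the other to a ring-fusion carbon that carries the oxygen of the fused ring. The carboxymethyl group stands on the ring carbon next to that hydrogen-bearing carbon. In the chloromethane C4 carries three hydrogens and Cl5. In the product N7 bears C4 and a formal positive charge, and Cl5 stands apart as chloride. So N7-C4 forms and C4-Cl5 breaks. The drawing shows an SN2 attack on an alkyl halide by the ring nitrogen of a pyridine-type heteroarene.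

How high is the saddle point between these two sides? Does that height depend on the kind of energy? Does it depend on the zero of the count? Throughout, values are gas-phase electronic energy, counted from the separate molecules, if nothing else is said. Both geometries and energies were taken from the neural network potential OrbMol v2. The step has a barrier of 34.7 kcal/mol, in electronic energy, above the separate molecules. One starting conformer stands behind the barrier.

Now the kind of energy: what becomes of this height in free energy? The treatment of low modes after Grimme gives each vibration an entropy between that of a harmonic oscillator and that of a free rotor, closer to the rotor the softer the vibration, and leaves zero-point energy and enthalpy harmonic. The barrier counted from the isolated molecules rises by 11.8 kcal/mol once free energy (low modes treated after Grimme, 1 atm and 298 K) is used instead of electronic energy. The step then has a barrier of 46.5 kcal/mol, in free energy, above the isolated molecules.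

Where does the count begin? Two partners offer two zeros. The electronic barrier is 4.2 kcal/mol higher from the complex of the two partners than from the separated molecules. The other zero gives the step a barrier of 38.9 kcal/mol, in electronic energy, above the complex of both partners. Beside it stands a barrier of 40.8 kcal/mol, in free energy, above the two partners' complex. The potential approximates ωB97M-V with def2-TZVPD.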